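Notes to self on the epoxide case. The forecaster had the two drawn structures, the list of bonds that change, the method and the medium. It had no energy, no length and no bond order from any calculation.

What the drawings show: the reactant `NC(=O)C[C@@H:7]1[O:5][CH2:9]1` is a three-membered ring of C7, O5 and C9, and C7 carries a methylene group that leads to a primary amide. The product `NC(=O)C[CH2:7][O+:5]=[CH-:9]` is an open chain. C7-C9 breaks, so the ring opens at its carbon-carbon side and O5 stays attached to both carbons. C9-H9 breaks and C7-H9 forms, so H9 crosses from one ring carbon to the other. In the product C7 holds two hydrogens, and C9 is left with one hydrogen and O5, drawn with a negative formal charge on C9 and a positive one on O5. The reacting atoms C7, C9 and H9 make a ring of three atoms at the saddle point.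

Now the reasoning. The forecaster pictured C9 in the product as a divalent carbon propped up only by a lone pair of the oxygen. It reasoned that such a carbon would be very costly, so the step should run strongly uphill. From that the forecaster inferred that the transition state would be late. The forecaster thought the amide would sit too far from C7 to help with any developing charge. It reasoned that the oxygen would assist only late on the way, once C9 could accept its lone pair. The forecaster judged that opening the small ring would give back some energy, but it expected this to count for little against the cost of the divalent carbon and of the hydrogen shift. On this reasoning the forecaster expected a very high barrier. For the geometry, the forecaster expected C7-C9 to be essentially severed at the saddle point. It expected H9 to be largely across, with C7-H9 still somewhat stretched beyond a normal bond.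

On to the calculation, geometry to begin with. As a starting reference, the epoxide has C7-C9 measuring 1.47 Å at the reactant end of the path and C9-H9 measuring 1.10 Å. The saddle point shows 1.17 Å for C7-H9 and 1.62 Å for C9-H9 and 1.88 Å for C7-C9 at the transition state. For reference at the far end, the calculation gives C7-H9 measuring 1.10 Å at the product end of the path. The saddle point has a single imaginary frequency of 392i cm-1, and C9-H9 makes up 84% of the stretching of the three forming and breaking bonds in the imaginary mode.

A convention to fix for the bonding: the charges are IAO charges and the bond orders are of Wiberg's kind, in the IAO basis, at B3LYP-D3(BJ)/def2-SVP. With that, the calculation gives a bond order of 0.69 for C7-H9 at the transition state, a bond order of 0.19 for C9-H9 and a bond order of 0.34 for C7-C9. As an overall gauge, the three forming and breaking bonds have made 75% of their change in bond order on average. On the two bonds at C7, at the transition state, C7-H9 and C7-C9 are about equally far along. On the course of the path, the path runs in one stage.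

Then the energies, with their convention: unless something else is named, an energy here is an electronic energy at ωB97M-V/def2-TZVP on geometries from B3LYP-D3(BJ)/def2-SVP in the gas phase, and a barrier is counted from the minimum at the reactant end of the path. The calculation gives a barrier of 77.0 kcal/mol in electronic energy above the minimum at the reactant end of the path at ωB97M-V/def2-TZVP//B3LYP-D3(BJ)/def2-SVP in the gas phase. For the whole step it gives a reaction energy of 46.4 kcal/mol in electronic energy between the minima at the two ends of the path at ωB97M-V/def2-TZVP//B3LYP-D3(BJ)/def2-SVP in the gas phase.

Verdicts, item by item. On the height: the blind forecast of 72.0 kcal/mol for the barrier in electronic energy above the minimum at the reactant end of the path at ωB97M-V/def2-TZVP//B3LYP-D3(BJ)/def2-SVP in the gas phase came out 5.0 kcal/mol too low. On where the saddle point lies: the blind forecast that the transition state would be late holds: the transition state is late. On the new bond to hydrogen: the blind forecast of 1.40 Å for C7-H9 at the transition state came out 0.23 Å too long. On the ring bond: the forecast of 2.15 Å for C7-C9 came out 0.27 Å too long.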